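The bonds to make in `CO/[C:8]([CH:4]=[CH2:7])=[CH:5]\COC/[CH:3]=[CH:2]/OC>>CO[C:8]1=[CH:4][CH2:7][C@@H:2](OC)[C@@H:3]2COC[C@@H:5]12` are C7-C2 and C5-C3. As drawn, no atom leaves the molecule and no link between two atoms is cut outright. The double bonds C7-C4, C8-C5 and C2-C3 each drop to a single bond, and C4-C8 rises to a double bond. In the reactant, C7-C4 and C8-C5 make up a diene with a methoxy group on C8. C2-C3 is a separate double bond with a methoxy group on C2. A chain of methylene, oxygen and methylene joins C5 to C3. The product has a six-membered carbon ring and a five-membered ring holding that oxygen, and they share the C5-C3 bond.

As drawn, from left to right, this step is an intramolecular Diels-Alder reaction.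

The saddle point and the minima on both sides were optimised at B3LYP-D3(BJ)/def2-SVP, and every other level here is a single point on those structures. At the saddle point the two rings meet at a reacting carbon-carbon bond, and the ring fusion is trans. How high is the barrier at the geometry's own level? What does each other level do to that number? And what reaction energy comes with each level?

For all of this, unless something else is named, an energy here is an electronic energy at B3LYP-D3(BJ)/def2-SVP in the gas phase, and a barrier is counted from the reactant at its lowest located minimum.

Take the shifts before the barriers. On the basis-set side, going from B3LYP-D3(BJ)/def2-SVP to B3LYP-D3(BJ)/def2-TZVP//B3LYP-D3(BJ)/def2-SVP, in electronic energy in the gas phase, raises the barrier, counted from the reactant at its lowest located minimum, by 2.4 kcal/mol. On the functional side, going from B3LYP-D3(BJ)/def2-SVP to ωB97X-D/def2-SVP//B3LYP-D3(BJ)/def2-SVP, in electronic energy in the gas phase, raises the barrier, counted from the reactant at its lowest located minimum, by 3.7 kcal/mol. With both changed, going from B3LYP-D3(BJ)/def2-SVP to ωB97X-D/def2-TZVP//B3LYP-D3(BJ)/def2-SVP, in electronic energy in the gas phase, raises the barrier, counted from the reactant at its lowest located minimum, by 6.1 kcal/mol. The remaining single point brings in a further functional and basis set, and there going from B3LYP-D3(BJ)/def2-SVP to M06-2X/6-311+G(d,p)//B3LYP-D3(BJ)/def2-SVP, in electronic energy in the gas phase, raises the barrier, counted from the reactant at its lowest located minimum, by 4.1 kcal/mol.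

Now the barriers themselves, in that same order. The step starts the list with a barrier in electronic energy above the reactant at its lowest located minimum at B3LYP-D3(BJ)/def2-SVP in the gas phase that comes to 28.6 kcal/mol. Next comes a barrier in electronic energy above the reactant at its lowest located minimum at B3LYP-D3(BJ)/def2-TZVP//B3LYP-D3(BJ)/def2-SVP in the gas phase that comes to 30.9 kcal/mol. The third entry is a barrier in electronic energy above the reactant at its lowest located minimum at ωB97X-D/def2-SVP//B3LYP-D3(BJ)/def2-SVP in the gas phase that comes to 32.3 kcal/mol. The fourth is a barrier in electronic energy above the reactant at its lowest located minimum at ωB97X-D/def2-TZVP//B3LYP-D3(BJ)/def2-SVP in the gas phase that comes to 34.7 kcal/mol. The list closes with a barrier in electronic energy above the reactant at its lowest located minimum at M06-2X/6-311+G(d,p)//B3LYP-D3(BJ)/def2-SVP in the gas phase that comes to 32.7 kcal/mol.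

That leaves the two ends of the step, the open-chain reactant and the two-ring product. The calculation assigns them a -33.1 kcal/mol reaction energy in electronic energy between the separate, relaxed molecules of the two sides at B3LYP-D3(BJ)/def2-SVP in the gas phase. Next comes a -28.0 kcal/mol reaction energy in electronic energy between the separate, relaxed molecules of the two sides at B3LYP-D3(BJ)/def2-TZVP//B3LYP-D3(BJ)/def2-SVP in the gas phase. The third entry is a -41.5 kcal/mol reaction energy in electronic energy between the separate, relaxed molecules of the two sides at ωB97X-D/def2-SVP//B3LYP-D3(BJ)/def2-SVP in the gas phase. The fourth is a -36.5 kcal/mol reaction energy in electronic energy between the separate, relaxed molecules of the two sides at ωB97X-D/def2-TZVP//B3LYP-D3(BJ)/def2-SVP in the gas phase. The list closes with a -35.7 kcal/mol reaction energy in electronic energy between the separate, relaxed molecules of the two sides at M06-2X/6-311+G(d,p)//B3LYP-D3(BJ)/def2-SVP in the gas phase.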